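What has to happen to the bonds in `C/[N:2]=[CH:5]/[C:9](CC#N)=[C:4](/C)[CH3:8]>>C[NH:2]/[CH:5]=[C:9](/CC#N)[C:4](C)=[CH2:8]`?

The bond to make is H8-N2 and the bond to break is H8-C8. H8 is bonded to C8 on the left side and to N2 on the right side.

As drawn, from left to right, this step is a [1,5] sigmatropic shift of hydrogen from a methyl group, cis to the imine carbon and facing the lone pair of nitrogen, to the nitrogen of a 1-azadiene, giving a dienamine.

The reactant is an uncharged open chain: an imine at N2 and C5, joined through C9-C5 to an alkene at C4 and C9. The product is an uncharged open chain as well, a dienamine: N2 is now an amine nitrogen, with alkenes at C5 and C9 and at C4 and C8. C5-N2 drops to a single bond, and C9-C5 rises to a double bond. C4-C9 drops to a single bond, and C8-C4 rises to a double bond. C8 is a methyl carbon with three hydrogens in the reactant, H8 among them, and a methylene end with two hydrogens in the product. N2 holds no hydrogen in the reactant and holds the former H8 as its only hydrogen in the product. C5 carries a single hydrogen on both sides. Three further groups stand at the reacting atoms: a methyl group on N2, a second methyl group on C4 and a cyanomethyl group on C9.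

Both reaction energies are taken between the reactant and the product, each at its lowest located minimum, the reactant side's energy being taken off the product side's; throughout this class one molecule becomes another; everything here is at B3LYP-D3(BJ)/def2-SVP in the gas phase, the geometries and harmonic frequencies too.

The correction of this step is +1.0 kcal/mol: its reaction energy is 5.4 kcal/mol in electronic energy and 6.4 kcal/mol with zero-point energy.

Every vibration keeps some energy even at absolute zero, its zero-point energy; the number of molecules stays the same, so no free motion is traded for vibration: the correction comes from vibrations that have grown stiffer or softer.

For the 14,077 computed steps of whatever class in which one molecule becomes another, the largest with 26 non-hydrogen atoms, the corrections have their median at 0.0 kcal/mol; -0.9 kcal/mol to +1.8 kcal/mol holds four in five; for any such step of a class not counted here the electronic reaction energy stands as the estimate; margin 1.8 kcal/mol.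

In this class by itself 71 steps are counted: a median correction of +0.9 kcal/mol, with four in five from +0.8 kcal/mol to +1.2 kcal/mol; this step lies inside that range.

With the class known, add 0.9 kcal/mol to a further step's electronic reaction energy to get the one with zero-point energy, with a margin of 0.3 kcal/mol, as far as that range reaches from the median; a margin here is on the correction alone, not on the reaction energy's own accuracy.

Here the rule by the count of molecules leaves 5.4 kcal/mol as it stands, and the calculation gives 6.4 kcal/mol: a gap of 1.0 kcal/mol, inside that rule's margin of 1.8 kcal/mol.

The class's rule on this step: 5.4 kcal/mol plus 0.9 kcal/mol gives 6.3 kcal/mol, 0.1 kcal/mol from the computed 6.4 kcal/mol, inside the class's margin of 0.3 kcal/mol; the nearer estimate is the class's.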